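`C=C/[CH:5]=[C:1](c1ccc(O)cc1)\[CH:2]=[CH:4]/[CH3:9]`

Two reactions, one changed group. Both reactants carry a methyl end at C9 and a vinyl group on C5: `C=C/C=C(\C=C/C)c1ccc(O)cc1` for the 4-hydroxyphenyl member and `C=C/C=C(\C=C/C)CC` for the ethyl member. The step, drawn for the 4-hydroxyphenyl member: `C=C/[CH:5]=[C:1](c1ccc(O)cc1)\[CH:2]=[CH:4]/[CH3:9]>>C=C[CH2:5]/[C:1](c1ccc(O)cc1)=[CH:2]\[CH:4]=[CH2:9]`. H9 moves from C9 to C5, along the chain C9, C4, C2, C1, C5. H9-C5 forms and H9-C9 breaks. C9-C4 rises to a double bond, C2-C1 rises to a double bond, C4-C2 drops to a single bond and C1-C5 drops to a single bond. The varied group stands on C1. That atom takes no bond to H9 itself, but it is bonded to C5, the atom that receives H9, and both of its chain bonds change order.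

The forecaster pictured C1 as an inner carbon of a pentadienyl array, next to the C5 end. It reasoned that a node at that carbon in the frontier orbital would leave any group there only a weak hold on the barrier. The forecaster argued that the donor ring would soothe the partial loss of double-bond character at C1 and the slight positive character along the chain. The ethyl group should give no such relief. The forecaster concluded that the 4-hydroxyphenyl member would have the lower barrier, and it guessed a figure for the gap as well.

Convention for all energies below: the level is ωB97M-V/def2-TZVP//B3LYP-D3(BJ)/def2-SVP in the gas phase and the energies are given in electronic energy, unless something else is named; a barrier is counted from the reactant at its lowest located minimum. The blind forecast that the 4-hydroxyphenyl member would have the lower barrier holds: the barrier in electronic energy above the reactant at its lowest located minimum at ωB97M-V/def2-TZVP//B3LYP-D3(BJ)/def2-SVP in the gas phase for the ethyl member, 41.3 kcal/mol, is higher than that for the 4-hydroxyphenyl member, 40.1 kcal/mol. On the size of the gap, the blind forecast of 1.5 kcal/mol for the gap by which the 4-hydroxyphenyl member would lie below the other, both barriers taken in electronic energy above the reactant at its lowest located minimum at ωB97M-V/def2-TZVP//B3LYP-D3(BJ)/def2-SVP in the gas phase, came out 0.3 kcal/mol too large, which counts as a hit. Member to member, the barrier in electronic energy above the reactant at its lowest located minimum at ωB97M-V/def2-TZVP//B3LYP-D3(BJ)/def2-SVP in the gas phase of the 4-hydroxyphenyl member lies 1.2 kcal/mol below that of the ethyl member.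

C1 is bonded to C5. The bonds to ask about next are H9-C5 and H9-C9, at the transition state of each member. Around the moving hydrogen, H9-C9 at the transition state of the 4-hydroxyphenyl member, 1.42 Å, is shorter than H9-C5, 1.46 Å. For the other member, H9-C5 at the transition state of the ethyl member, 1.47 Å, is longer than H9-C9, 1.41 Å. A note on terms for the rest: by bond order is meant the Wiberg bond order in the IAO basis, by charge the IAO charge, at B3LYP-D3(BJ)/def2-SVP. Side by side, the two members are about the same in the H9-C5 distance, the H9-C9 distance, the charge on H9, the charge on C9 and the charge on C5, all at the transition state. As for progress, H9-C9 and H9-C5 are about equally far along at the transition state of the 4-hydroxyphenyl member. H9-C9 and H9-C5 are about equally far along at the transition state of the ethyl member. On the place along the path, the transition state is central in both members. Where the step ends: the reaction energy in electronic energy between the separate, relaxed molecules of the two sides at ωB97M-V/def2-TZVP//B3LYP-D3(BJ)/def2-SVP in the gas phase for the ethyl member, 3.3 kcal/mol, and that for the 4-hydroxyphenyl member, 4.1 kcal/mol, are about the same. One more look at the two barriers: the barrier in electronic energy above the reactant at its lowest located minimum at B3LYP-D3(BJ)/def2-SVP in the gas phase for the ethyl member, 37.6 kcal/mol, and that for the 4-hydroxyphenyl member, 37.1 kcal/mol, are about the same.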